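How high is the barrier between this alkene and this nitrile oxide? I write the step down as drawn: `C(=NOCCC[CH:5]=[CH2:7])(c1ccc(cc1)O)c1ccc(O)cc1.[N+:2](#[C:4]C1CCCCC1)[O-:3]>>c1(O)ccc(cc1)C(=NOCCC[C@H:5]1[O:3][N:2]=[C:4](C2CCCCC2)[CH2:7]1)c1ccc(O)cc1`. Read left to right, the step is a cycloaddition of a nitrile oxide to a terminal alkene.

I read the substrate. Its double bond is C7-C5. C7 is a terminal methylene, bearing only hydrogens. C5 carries one hydrogen and a chain of three methylene groups. That chain runs to an oxygen on a nitrogen. That nitrogen is double bonded to a carbon bearing two rings, each with a hydroxy group opposite the link. Neither hydroxy group sits on a reacting atom.

I read the partner. C4 is triple bonded to N2. N2 carries the formal plus charge, O3 the formal minus charge. C4 also bears a cyclohexyl ring.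

Now the bonds. C7-C4 forms. C5-O3 forms. C7-C5 becomes a single bond. C4-N2 drops to a double bond. Nothing breaks as drawn. The product holds a new five-membered ring, with one nitrogen and one oxygen in it. The chain stays on C5, the cyclohexyl ring on C4.

Before the questions, one note on terms: the charges and the Wiberg bond orders come from GFN2-xTB.

So I have my questions. How long are the two new contacts at the saddle point? Has one of them come further than the other? What has become of the bonds of the reactants there? Which partner gives up charge? I take them in turn. Both geometries and energies were obtained with OrbMol v2, a neural network potential. The potential imitates ωB97M-V with def2-TZVPD. A small network taught on like steps at the potential's target DFT level corrected geometries and energies alike.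

The forming contacts measure 2.18 Å for C7-C4 and 2.29 Å for C5-O3 at the transition state. I set these beside the product: the new ring has C7-C4 at 1.51 Å at the path's product end and C5-O3 at 1.45 Å at the path's end.

Back to the saddle point. The new bonds carry a bond order of 0.26 for C7-C4 in the transition state and a bond order of 0.19 for C5-O3. Beside them stand a bond order of 1.69 for C7-C5, a bond order of 2.11 for C4-N2 and a bond order of 1.36 for N2-O3.

Now the partners. The substrate has given up electron density at the transition state, and the cyclohexyl nitrile oxide has taken up electron density at the transition state.

Now the height. For the energies: counting starts at the separate molecules, with gas-phase electronic energy. In the calculation, this step has a 9.0 kcal/mol barrier. Where does the step finish? The computed result is an energy of reaction of -52.1 kcal/mol between the separate, relaxed molecules of both sides. One starting conformer stands behind the barrier.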